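How far apart do the two computed barriers of this step lie, and what do I allow for on a next step of its kind?

Let us start with the groups that can be read off the drawing of the reaction: `COC(=O)[c:9]1c(=O)o[cH:8][cH:5][cH:7]1.C/[CH:3]=[CH:2]/C=O>>COC(=O)[C@:9]12C(=O)O[C@H:8]([CH:5]=[CH:7]1)[C@@H:2](C=O)[C@@H:3]2C`. As drawn, from left to right, this step is a Diels-Alder reaction of a 2-pyrone with an alkene. The pyrone is a six-membered ring of one oxygen and five carbons, and one of those carbons is the lactone carbonyl carbon. The other four ring carbons are C9, C7, C5 and C8. C9 bears the methyl ester group and has the lactone carbonyl carbon as its ring neighbour. C8 bears a hydrogen and is bonded to the ring oxygen. C7 and C5 stand between them and bear one hydrogen each. The alkene partner is an open chain of four carbons. Its C3 bears a methyl group and a hydrogen, and its C2 bears an aldehyde group and a hydrogen.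

Two bonds form: C9-C3 joins the ester-bearing carbon to the methyl-bearing carbon, and C8-C2 joins the oxygen-bearing carbon to the aldehyde-bearing carbon. C3-C2 drops to a single bond. In the pyrone ring, C9-C7 and C5-C8 each drop to a single bond, and C7-C5 rises to a double bond. New in the product is a six-membered ring of carbon alone, bridged by the lactone's carbonyl carbon and oxygen. C9 now bears four carbons, and the methyl and aldehyde groups stand on neighbouring ring carbons.

Both barriers are electronic energies in the gas phase, counted from the separated molecules, on geometries from B3LYP-D3(BJ)/def2-SVP. This step's barrier is 14.9 kcal/mol at B3LYP-D3(BJ)/def2-SVP and 18.4 kcal/mol at ωB97M-V/def2-TZVP: it moves by +3.5 kcal/mol. Eight of ten of the 180 steps of its class computed alike show a move between +3.9 kcal/mol and +6.2 kcal/mol, with a median of +4.7 kcal/mol: this step lies under the lower end of that span. For a next step of this class computed alike: add the class's median to the barrier at B3LYP-D3(BJ)/def2-SVP and allow for 1.5 kcal/mol: in eight of ten or more of these steps the sum lay that near the barrier at ωB97M-V/def2-TZVP. Left as it stands, this step's 14.9 kcal/mol at B3LYP-D3(BJ)/def2-SVP lies 3.5 kcal/mol from its barrier at ωB97M-V/def2-TZVP; the class's median added gives a sum of 19.6 kcal/mol, 1.2 kcal/mol away: within the allowance; that allowance is the span's longer side from the median: a step can lie beyond the end nearer the median and within the allowance. The 180 steps counted include this step.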